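`[H]/N=[C:9]1\[C-:7](O)[C@@H:8](N)[N@H+:2]1O`

The bonds at stake are N2-C8 and C7-C8 in `[H]/N=[C:9]1\[C-:7](O)[C@@H:8](N)[N@H+:2]1O>>[H]/N=[C:9](\[C:7](O)=[CH:8]\N)[NH:2]O`. The steps of one class all share one pattern of changing bonds between the same elements; in this step a carbon-nitrogen bond breaks and a carbon-carbon single bond becomes a double bond; the members are steps that start from one molecule, taken from a public data set and computed anew. For the class it counts which bonds change and which of them share an atom, nothing else in the molecule; no member has more than 10 non-hydrogen atoms. The reactant is a neutral molecule built on a four-membered ring of three carbons and one nitrogen, closed in the order N2, C8, C7, C9. N2 carries the formal positive charge, and beside its ring bonds to C8 and C9 it bears a hydrogen and a hydroxyl group. C8 is a stereocentre with a hydrogen and an amino group. C7 carries the formal negative charge and a hydroxyl group. C9 has, outside the ring, a double bond to an imino nitrogen, which holds one hydrogen. The two charged atoms share no bond: C8 and C9 each link them. In the step N2-C8 breaks and the ring opens, and C7-C8 rises to a double bond. The product is an open chain with no formal charge. New in it is the double bond C7-C8, with C7 bearing the hydroxyl group and C8 bearing a hydrogen and the amino group. N2 is now a neutral nitrogen bonded to C9, a hydrogen and a hydroxyl group, and C9 is a chain carbon that bears N2, the imino nitrogen and C7. Both barriers count from the minimum at the reactant end of the path, at B3LYP-D3(BJ)/def2-SVP, with geometries and harmonic frequencies of that level, as an ideal gas at 298.15 K and 1 atm; in this class one molecule passes through the saddle point. From electronic to Gibbs free energy a barrier adds three changes: zero-point energy, thermal enthalpy, and entropy times minus the temperature. A correction of -0.6 kcal/mol leads from this step's barrier of 2.5 kcal/mol in electronic energy to 1.9 kcal/mol in free energy. -1.0 kcal/mol is the median correction over 74 of the class's steps, and -1.6 kcal/mol to -0.5 kcal/mol holds four in five of them; the step told here lies inside that range. Taking 1.0 kcal/mol off the electronic barrier of each of these steps gave the one in free energy to within 0.6 kcal/mol in at least four cases in five: the margin to keep. The rule's answer for this step is 1.5 kcal/mol, the calculated barrier 1.9 kcal/mol; they part by 0.4 kcal/mol: inside the margin.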